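Let us start at the reactant end, where you have two separate molecules and every bond is still as drawn. One partner is `C=CC[N+:4](=[CH2:8])[O-:5]`. Look at its reacting end: the methylene carbon C8 is double-bonded to N4, N4 carries the formal positive charge and the allyl group, and O5 carries the formal negative charge. The other partner is `C[C:6]([N+](=O)[O-])=[CH2:7]`. Here the methylene carbon C7 is double-bonded to C6, and C6 bears both a methyl group and the nitro group.

Now look at the product, `C=CC[N:4]1[CH2:8][CH2:7][C@:6](C)([N+](=O)[O-])[O:5]1`. What has to happen? Two bonds form: C8-C7 forms, and O5-C6 forms. In the drawing, C8-N4 drops to a single bond, and C7-C6 drops to a single bond. The result is a five-membered ring made of N4, C8, C7, C6 and O5, with the methyl and nitro groups still on C6, next to the ring oxygen. At the transition state the reacting atoms form a ring of five atoms, and its shape is endo.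

That leaves you with three questions. How high is the barrier? Where on the path does the transition state lie? And do the two new bonds change together or one after the other?

Two conventions, so that you know what you are reading. For energies, the level is B3LYP-D3(BJ)/def2-SVP in the gas phase and the energies are given in electronic energy, unless something else is named; a barrier is counted from the complex of the two partners. For the bonds, by bond order is meant the Wiberg bond order in the IAO basis, by charge the IAO charge.

Now walk along the path with me. Keep your eye on the two gaps that have to close, the carbon-carbon one and the oxygen-carbon one. In the computed path, at 24% of the stretch of the path in which the bonds change the electronic energy at B3LYP-D3(BJ)/def2-SVP in the gas phase is 6.0 kcal/mol above the complex of the two partners, with C8-C7 at 2.43 Å (bond order 0.16), O5-C6 at 2.42 Å (0.10).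

Where is the top? As the calculation has it, the transition state comes at 45% of the stretch of the path in which the bonds change. How high is it? The climb comes out as a 9.7 kcal/mol barrier in electronic energy above the complex of the two partners at B3LYP-D3(BJ)/def2-SVP in the gas phase. Energies recomputed on the same geometries give a 13.6 kcal/mol barrier in electronic energy above the complex of the two partners at ωB97M-V/def2-TZVP//B3LYP-D3(BJ)/def2-SVP in the gas phase.

Step just past the top and compare the two gaps again, lengths and bond orders side by side. There, at 50% of the stretch of the path in which the bonds change the electronic energy at B3LYP-D3(BJ)/def2-SVP in the gas phase is 9.0 kcal/mol above the complex of the two partners, with C8-C7 at 1.98 Å (bond order 0.56), O5-C6 at 2.19 Å (0.30).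

What remains is the question of sequence. As for that, along the path C8-C7 changes before O5-C6.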